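Put a different group on one ring carbon: how far does the barrier to losing nitrogen move? One member cannot answer that, and neither can any argument from a single structure; five members have to stand side by side, and before any number they have to be read as drawn.

All five start from the same six-membered ring. With the 2-furyl member, `c1coc([C:8]2=[CH:1][CH2:4][N:7]=[N:3][CH2:5]2)c1`, as the example, the ring runs C1, C8, C5, N3, N7, C4 and back to C1, with a double bond between C1 and C8 and another between N7 and N3. The whole step is `c1coc([C:8]2=[CH:1][CH2:4][N:7]=[N:3][CH2:5]2)c1>>c1coc([C:8]([CH:1]=[CH2:4])=[CH2:5])c1.[N:3]#[N:7]`. A nitrogen molecule leaves, and a chain of four carbons stays behind, here `[CH2:4]=[CH:1][C:8](=[CH2:5])c1ccco1`. Two bonds break, C5-N3 and C4-N7. C5-C8 rises to a double bond, C1-C4 rises to a double bond, C8-C1 drops to a single bond, and N7-N3 rises to a triple bond.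

What differs sits on C8. The bond from C8 to that group neither forms nor breaks. C8 is bonded to C5, which holds one of the two breaking bonds, whereas C4 is reached from C8 through C1. Any difference between the two breaking bonds is therefore worth asking about.

As drawn, the members fall into three sets. The hydrogen member, `[CH:1]1=[CH:8][CH2:5][N:3]=[N:7][CH2:4]1`, has no second ring. The cyclobutyl member, `[CH:1]1=[C:8](C2CCC2)[CH2:5][N:3]=[N:7][CH2:4]1`, has a saturated four-membered ring on C8. The other three carry unsaturated rings with a heteroatom. In the 2-furyl member and in the oxazol-2-yl member, `C1=C(c2ncco2)CN=NC1`, a five-membered ring is joined through the carbon next to its ring oxygen, and in the oxazol-2-yl member that carbon is bonded to a ring nitrogen as well. The 3-pyridyl member, `C1=C(c2cccnc2)CN=NC1`, has a six-membered ring, joined at a carbon one atom removed from the ring nitrogen.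

What does it cost to reach the saddle point? Unless something else is named, an energy here is an electronic energy at ωB97M-V/def2-TZVP on geometries from B3LYP-D3(BJ)/def2-SVP in the gas phase, and a barrier is counted from the reactant at its lowest located minimum. The two five-membered rings make a pair: the barrier in electronic energy above the reactant at its lowest located minimum at ωB97M-V/def2-TZVP//B3LYP-D3(BJ)/def2-SVP in the gas phase for the 2-furyl member, 13.5 kcal/mol, and that for the oxazol-2-yl member, 13.4 kcal/mol, are about the same. Hydrogen and the six-membered ring make another: the barrier in electronic energy above the reactant at its lowest located minimum at ωB97M-V/def2-TZVP//B3LYP-D3(BJ)/def2-SVP in the gas phase for the hydrogen member, 12.5 kcal/mol, and that for the 3-pyridyl member, 12.9 kcal/mol, are about the same. The saturated ring comes with a barrier for the cyclobutyl member of 13.8 kcal/mol in electronic energy above the reactant at its lowest located minimum at ωB97M-V/def2-TZVP//B3LYP-D3(BJ)/def2-SVP in the gas phase. Across the five, the calculation finds a range of 1.3 kcal/mol between the lowest and the highest value of the barrier in electronic energy above the reactant at its lowest located minimum at ωB97M-V/def2-TZVP//B3LYP-D3(BJ)/def2-SVP in the gas phase in the series.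

That settles the opening question, and it leaves the next one open: what else changes from member to member? The far end of the step has to be known, the separated chain and nitrogen molecule measured against the ring. In rising order of the reaction energy in electronic energy between the separate, relaxed molecules of the two sides at ωB97M-V/def2-TZVP//B3LYP-D3(BJ)/def2-SVP in the gas phase: the hydrogen member, -37.0 kcal/mol; the 3-pyridyl member, -35.6 kcal/mol, and the cyclobutyl member, -35.6 kcal/mol, about the same; the 2-furyl member, -33.6 kcal/mol, and the oxazol-2-yl member, -33.6 kcal/mol, about the same.

Then the saddle point itself. What are the bonds doing there? Bond orders are Wiberg bond orders in the IAO basis and charges are IAO charges, at B3LYP-D3(BJ)/def2-SVP. For the series as a whole, the transition state is early in all five members. How far has each breaking bond come, and does the group on C8 treat the two alike? With the 2-furyl group in place, C5-N3 has made 36% of its change in bond order at the transition state of the 2-furyl member, and C4-N7 has made 43% of its change in bond order. The oxazol-2-yl ring gives a case of its own: C5-N3 has made 33% of its change in bond order at the transition state of the oxazol-2-yl member, and C4-N7 has made 43% of its change in bond order. Hydrogen on C8 is the reference, where C5-N3 has made 38% of its change in bond order at the transition state of the hydrogen member, and C4-N7 has made 38% of its change in bond order. C4-N7 and C5-N3 are about equally far along at the transition state of the hydrogen member. Turning to the six-membered ring, C5-N3 has made 36% of its change in bond order at the transition state of the 3-pyridyl member, and C4-N7 has made 42% of its change in bond order. The saturated ring remains: C5-N3 has made 39% of its change in bond order at the transition state of the cyclobutyl member, and C4-N7 has made 40% of its change in bond order. At the transition state of the cyclobutyl member, C4-N7 and C5-N3 are about equally far along.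

One atom is still unexamined, the methylene carbon right beside the one that bears the group. What charge does C5 carry at the saddle point? The two five-membered rings bring -0.21 e on C5 at the transition state of the 2-furyl member and -0.20 e on C5 at the transition state of the oxazol-2-yl member. The remaining three members carry -0.22 e on C5 at the transition state of the hydrogen member, -0.21 e on C5 at the transition state of the 3-pyridyl member and -0.22 e on C5 at the transition state of the cyclobutyl member.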